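The bonds to be made and broken carry their atom labels in this drawing: `CS[CH:9]=[C:8]=O.CCO[CH:6]=[CH2:4]>>CCO[C@@H:6]1[C:8](=O)[C@@H:9](SC)[CH2:4]1`. The step drawn here, read from left to right, is a [2+2] cycloaddition of a ketene with an alkene to a cyclobutanone. The ketene `CS[CH:9]=[C:8]=O` has C9 and C8 joined by a double bond; C8 also carries a doubly bonded oxygen, while C9 carries one hydrogen and the sulfur of a methylthio group. The alkene `[CH2:4]=[CH:6]OCC` is ethyl vinyl ether: C6 carries one hydrogen and the oxygen of an ethoxy group, and C4 is a methylene end. The new bond C9-C4 joins the sulfur-bearing ketene carbon to that methylene end. The new bond C8-C6 joins the oxygen-bearing ketene carbon to the ethoxy-bearing alkene carbon. C9-C8 drops to a single bond, and C6-C4 drops to a single bond. No bond breaks outright. The product `CCO[C@H:6]1[CH2:4][C@H:9](SC)[C:8]1=O` has a four-membered ring in which the ketone carbon C8 and the methylene carbon C4 each bond to C6 and C9. C6 and C9 are drawn as stereocentres, each with one hydrogen. The level is B3LYP-D3(BJ)/def2-SVP throughout, and the kind of energy is electronic; the zero of every barrier is the separated molecules; the geometries are those optimised in the gas phase, and a solvent model enters by single-point energies on them. For this step a barrier of 17.6 kcal/mol in the gas phase stands beside one of 16.8 kcal/mol in a conductor-like polarizable continuum model of toluene: the change of medium shifts the barrier by -0.8 kcal/mol. With 79 steps of this class counted, the shift of the barrier has -1.7 kcal/mol as its median and -3.1 kcal/mol to -0.9 kcal/mol as the span of eight in ten; this step belongs to those counted and lies above that span. Should a further step of the class come up, the class's rule gives that step's barrier in the conductor-like model of toluene as the one in the gas phase less 1.7 kcal/mol; the margin that goes with the estimate is 1.4 kcal/mol (so far does the span reach from its median); the margin is on the shift alone, not on how true the continuum model is; with 1.4 kcal/mol of margin on 1.7 kcal/mol, eight cases of ten share the sign of the shift, while its size runs from -3.1 kcal/mol to -0.9 kcal/mol. For the step at hand, 17.6 kcal/mol less 1.7 kcal/mol gives 15.9 kcal/mol, and the calculation in the conductor-like model of toluene has 16.8 kcal/mol; the gap, 0.9 kcal/mol, lies inside the margin; the barrier in the gas phase, left as it is, lies 0.8 kcal/mol from the value computed in the conductor-like model of toluene: nearer than the rule's estimate; a step past the span's end nearer the median may still be inside the margin, which goes by the longer side. B3LYP-D3(BJ)/def2-SVP puts this step's gas-phase barrier too low: on the same geometries ωB97M-V/def2-TZVP gives 25.3 kcal/mol.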